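`[H]/N=C(\C)[NH:4][O:8][CH3:2]`

Both molecules are drawn with the same reacting core: a nitrogen, N4, bonded to an oxygen, O8, which bears the methyl carbon C2. N4 also bears one hydrogen and one further group, and that group is the only thing that varies. In `[H]/N=C(\C)[NH:4][O:8][CH3:2]` it is the 1-iminoethyl group, attached to N4 by a carbon that is doubly bonded to an imine nitrogen and also bears a methyl group. In `C=C[NH:4][O:8][CH3:2]` it is the vinyl group, attached to N4 by one carbon of a carbon-carbon double bond. The varied group stands directly on an atom that receives a new bond.

Between reactant and product the methyl group changes its place: C2-O8 breaks and C2-N4 forms. The product, `[H]/N=C(\C)[N@H+:4]([CH3:2])[O-:8]` or `C=C[N@@H+:4]([CH3:2])[O-:8]`, is drawn with a formal positive charge on N4 and a formal negative charge on O8. At the saddle point C2, N4 and O8 make up a ring of three atoms.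

From the structures alone, the forecaster reasoned that the group on N4 would decide how readily the lone pair of N4 could be spent on C2. It thought that the vinyl group would tie up this lone pair only weakly. The forecaster argued that the 1-iminoethyl group would draw the lone pair strongly toward the imine nitrogen, so that the reactant would be stabilised and N4 would attack the methyl carbon less readily. It reasoned further that this stabilisation would be given up once N4 has four bonds and a positive charge, and that the neighbouring imine carbon would make the charged nitrogen less comfortable.

A word on the energies comes before any of them: what follows is electronic energy at B3LYP-D3/TZVP in the gas phase wherever nothing else is named, with each barrier counted from the reactant as the data set optimised it on its own. The energies are the RGD1 data set's own, at B3LYP-D3/TZVP; the set assigned each saddle point to its reaction with a trained classifier and reports no path followed from any of them at a DFT level; bond orders and charges are ours, at B3LYP-D3(BJ)/def2-SVP on the data set's geometries.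

On which member has which barrier: the blind forecast that the vinyl member would have the lower barrier holds: the barrier in electronic energy at B3LYP-D3/TZVP in the gas phase (above the reactant as the data set optimised it on its own) for the 1-iminoethyl member, 75.6 kcal/mol, is higher than that for the vinyl member, 72.4 kcal/mol. Going from one group to the other, the calculation gives the following: the barrier in electronic energy at B3LYP-D3/TZVP in the gas phase (above the reactant as the data set optimised it on its own) of the 1-iminoethyl member lies 3.2 kcal/mol above that of the vinyl member. On the size of that gap: the blind forecast of 3.0 kcal/mol for the gap by which the vinyl member would lie below the other, both barriers taken in electronic energy at B3LYP-D3/TZVP in the gas phase (above the reactant as the data set optimised it on its own), came out 0.2 kcal/mol too small, which counts as a hit.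

Now the two transition states side by side. For what is meant by the terms, bond orders are Wiberg bond orders in the IAO basis and charges are IAO charges, at B3LYP-D3(BJ)/def2-SVP on the data set's geometries. The varied group stands on N4. The charge on that atom is the thing to ask about here, and the calculation finds that the charge on N4 at the transition state of the vinyl member, -0.05 e, is more positive than that at the transition state of the 1-iminoethyl member, -0.08 e. For the two changing bonds and the other two reacting atoms, the two members are about the same in the share of its change in bond order that C2-N4 has made, the share of its change in bond order that C2-O8 has made, the charge on C2 and the charge on O8, all at the transition state. As to where the saddle point sits, the transition state is central in both members. What remains is the product side, where the reaction energy in electronic energy at B3LYP-D3/TZVP in the gas phase (between the molecules of the two sides, each as the data set optimised it on its own) for the vinyl member, 18.3 kcal/mol, and that for the 1-iminoethyl member, 18.7 kcal/mol, are about the same.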